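`C=C/[CH:4]=[N+:5](\C)[CH2-:9].CS[C:8]#[CH:6]`

Which bonds have to be made and broken among C4, N5, C9, C6 and C8 can be read from the labelled reaction `C=C/[CH:4]=[N+:5](\C)[CH2-:9].CS[C:8]#[CH:6]>>C=C[C@@H:4]1[N:5](C)[CH2:9][CH:6]=[C:8]1SC`. As drawn, from left to right, this step is a 1,3-dipolar cycloaddition of an azomethine ylide to an alkyne. The ylide is an open chain of three heavy atoms. C4 is double-bonded to N5, which carries a formal positive charge and a methyl group, and C9 is a methylene end with the formal negative charge. C4 bears one hydrogen and a vinyl group. The second reactant is a terminal alkyne with the triple bond C8-C6: C8 bears a methylthio group and C6 bears one hydrogen. The product is a neutral five-membered ring of N5, C4, C8, C6 and C9. Two bonds are new on this side: C4-C8 links the vinyl-bearing carbon of the ylide to the sulfur-bearing carbon of the alkyne, and C9-C6 links the methylene end to the alkyne carbon that carries hydrogen. Of the bonds between labelled atoms, none is gone outright: C4-N5 drops to a single bond, and C8-C6, a triple bond in the alkyne, is the double bond of the ring. C4 is a stereocentre in the product, with the configuration as drawn. The geometries come from B3LYP-D3(BJ)/def2-SVP and stay the same at both levels; the comparison is of electronic energies in the gas phase; each reaction energy is taken between the separate, relaxed molecules of the two sides. From B3LYP-D3(BJ)/def2-SVP to B3LYP-D3(BJ)/def2-TZVP this step's reaction energy goes from -80.7 kcal/mol to -73.3 kcal/mol, a shift of +7.4 kcal/mol. Over 482 counted steps of this class, shifts run from +5.8 kcal/mol to +8.2 kcal/mol in eight cases of ten, with a median of +7.2 kcal/mol; among those counted, this step lies inside that span. As to a further step of the class, add 7.2 kcal/mol to the value at B3LYP-D3(BJ)/def2-SVP, and the result estimates its reaction energy at B3LYP-D3(BJ)/def2-TZVP, with a margin of 1.4 kcal/mol, as far as that span reaches from the median; the margin is on the shift between the two levels alone, not on how accurate either level is. This step by the rule: -80.7 kcal/mol plus 7.2 kcal/mol comes to -73.5 kcal/mol, against -73.3 kcal/mol at B3LYP-D3(BJ)/def2-TZVP, a gap of 0.2 kcal/mol, inside the margin. With the geometries unchanged, a better level, ωB97M-V/def2-TZVP, gives this step a reaction energy of -85.9 kcal/mol.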